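In `C[CH2:8][C:3](O)(O)[C@@H:1](C)[O:4]O>>C[CH2:8][C@@H:1](C)[C:3](O)(O)[O:4]O`, the bonds to be made and broken are these: C1-C8 forms, C3-O4 forms, C3-C8 breaks, C1-O4 breaks. The class of this step gathers steps that start from one molecule, drawn from two public data sets and recomputed alike, in each of which, as here, a carbon-carbon bond forms, a carbon-oxygen bond forms, a carbon-carbon bond breaks and a carbon-oxygen bond breaks. The sorting looks at the changing bonds and at which of them share an atom, at nothing beyond in the molecule; the members hold up to 10 non-hydrogen atoms. What is the reactant? It is an open chain of five carbons with C3 in the middle. C3 carries two hydroxyl groups, and its two carbon neighbours are C1 and C8. C8 is the methylene carbon of an ethyl group. And C1? It bears one hydrogen, a methyl group and a hydroperoxy group, attached through O4, and it is a stereocentre as drawn. Which atoms do you watch, then? You watch C1, C3, C8 and O4: at the saddle point these reacting atoms form a ring of four atoms. What is new in the product? The ethyl group is now bound to C1 through C8, and the hydroperoxy group to C3 through O4. C3 now bears three oxygen atoms, two in the hydroxyl groups and O4 of the hydroperoxy group. C1 now bears the ethyl and methyl groups and no oxygen. Gas phase, electronic energies, barriers from the minimum at the reactant end of the path; the geometries come from B3LYP-D3(BJ)/def2-SVP. This step's barrier reads 80.5 kcal/mol at B3LYP-D3(BJ)/def2-SVP and 84.5 kcal/mol at ωB97M-V/def2-TZVP, a move by +4.0 kcal/mol. Among the 95 steps of its class computed alike the median move is +4.9 kcal/mol; between +1.5 kcal/mol and +8.1 kcal/mol lie eight of ten: this step lies inside that span. Take the barrier at B3LYP-D3(BJ)/def2-SVP of a next step computed alike and add the median of its class; the barrier at ωB97M-V/def2-TZVP should lie within 3.4 kcal/mol of that: eight of ten or more of the counted steps lay inside. Taken as it is, this step's barrier at B3LYP-D3(BJ)/def2-SVP misses the one at ωB97M-V/def2-TZVP by 4.0 kcal/mol; the class's median added gives a sum of 85.4 kcal/mol, 0.9 kcal/mol away: within the allowance. The 95 steps counted include this step.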